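`c1cc(-c2cc[c:7]([N+:3]#[C-:9])cc2)ccn1`

Note to self, working from the drawing alone. C7 is a carbon of a benzene ring, and the group on it is the isocyano group, attached through N3, with C9 as the terminal carbon of that group. As drawn, N3 carries a formal plus charge and C9 a formal minus charge, and a triple bond joins the two. Neither atom carries a hydrogen. C7 carries none either. The two ring carbons next to C7 each carry one hydrogen and no substituent. Para to C7, the benzene ring carries a pyridine ring, joined by a single carbon-carbon bond. On the pyridine side, that bond starts from the carbon para to the ring nitrogen. Both rings are six-membered, and the pyridine nitrogen has no substituent.

The whole change as drawn: `c1cc(-c2cc[c:7]([N+:3]#[C-:9])cc2)ccn1>>c1cc(-c2cc[c:7]([C:9]#[N:3])cc2)ccn1`.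

The step drawn here, read from left to right, is a rearrangement of an isocyanide to a nitrile.

Now the account of the atoms, with the labels kept straight. In the reactant, C7 is bonded to N3, and C9 is bonded only to N3. In the product, C7 is bonded to C9, and N3 is the terminal atom, bonded only to C9. So C7-C9 forms and C7-N3 breaks, and these are the two bonds that change in this step. The triple bond between the nitrogen and the carbon is drawn on both sides, with the same two atoms at its ends. What differs is which of those two atoms is attached to the ring. The formal charges on N3 and C9 are gone in the product, where the group on C7 is a cyano group.

The two molecules are isomers: nothing is added and nothing is lost. The pyridine ring, the biaryl link and every ring hydrogen are drawn the same on both sides, and the reacting atoms are C7, N3 and C9 alone. The group para to C7 is the one substituent that this molecule bears beyond the reacting group.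

How high is the saddle point, and how far have the two bonds come when the path reaches it?

Counted from the minimum at the reactant end of the path, the energies are electronic, at B3LYP-D3(BJ)/def2-SVP in the gas phase; how far a bond has come is measured by the share made of its change in Wiberg bond order from end to end of the path. This step's barrier is 42.1 kcal/mol and its reaction energy -19.2 kcal/mol. The saddle point in numbers: C7-C9 1.63 Å (bond order 0.69) and C7-N3 1.78 Å (bond order 0.45). There the two forming and breaking bonds have come 61% of their way on the mean; in its class, 195 steps computed alike, the median is 61% and eight of ten lie between 53% and 62%: this step lies at that median. Its class beside two others computed alike, in the order of their median reaction energies; each gives that median and the median of how far the bonds have come at the saddle points: a 1,3-dipolar cycloaddition of a nitrile imine to an alkene, 273 steps: -56.0 kcal/mol, 23%; this step's class, 195 steps: -19.3 kcal/mol, 61%; an electrocyclic ring opening of a cyclobutenone to a vinylketene, 632 steps: -1.5 kcal/mol, 59%. Eight of ten or more of the steps of this step's class keep within 8 points of its median; allow for as much on a next step of the class.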